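What stands on the reacting atoms of `CS(=O)(=O)n1[cH:7][cH:5][cH:1][cH:9]1.c1coc([CH:8]=[O:6])n1>>CS(=O)(=O)N1[C@H:7]2[CH:5]=[CH:1][C@@H:9]1[O:6][C@@H:8]2c1ncco1`? C7 and C9 are the two ring carbons bonded to the ring nitrogen, and that nitrogen carries the methylsulfonyl group. C8 is the aldehyde carbon: it carries the oxazole ring and one hydrogen, and O6 is its doubly bonded oxygen. What has to change, going by the drawing? Two bonds form, C7-C8 and C9-O6. C8-O6 drops to a single bond. C7-C5 and C1-C9 each drop to a single bond, and C5-C1 rises to a double bond. The step drawn here, read from left to right, is a hetero-Diels-Alder reaction of a diene with a heterodienophile.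

A sceptic asks next where the structures of the path come from. The saddle point and the minima on both sides were optimised at B3LYP-D3(BJ)/def2-SVP, and every other level here is a single point on those geometries. At the saddle point the reacting atoms form a ring of six atoms, and the shape is endo. Three questions stay open. How high is the barrier at the geometry's own level? What is the reaction energy there? How far do the figures shift at the other levels?

Unless something else is named, barriers are counted from the separated molecules and given in electronic energy, in the gas phase, at B3LYP-D3(BJ)/def2-SVP. Starting from the geometry's own level, the calculation finds a 23.7 kcal/mol barrier at B3LYP-D3(BJ)/def2-SVP in the gas phase, in electronic energy, above the separated molecules. The step also carries a 10.6 kcal/mol reaction energy at B3LYP-D3(BJ)/def2-SVP in the gas phase, in electronic energy, between the separate, relaxed molecules of the two sides.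

What happens when the basis set changes? The next level keeps the functional and changes the basis set. Next comes a 28.3 kcal/mol barrier at B3LYP-D3(BJ)/def2-TZVP//B3LYP-D3(BJ)/def2-SVP in the gas phase, in electronic energy, above the separated molecules. Beside it stands a 17.4 kcal/mol reaction energy at B3LYP-D3(BJ)/def2-TZVP//B3LYP-D3(BJ)/def2-SVP in the gas phase, in electronic energy, between the separate, relaxed molecules of the two sides. How large is the shift against the geometry's own level? With B3LYP-D3(BJ)/def2-SVP as the reference, B3LYP-D3(BJ)/def2-TZVP//B3LYP-D3(BJ)/def2-SVP gives a barrier, counted from the separated molecules, that is 4.6 kcal/mol higher, in electronic energy in the gas phase.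

One more test: the functional changes and that basis set stays. This step now shows a 22.8 kcal/mol barrier at PBE0-D3(BJ)/def2-TZVP//B3LYP-D3(BJ)/def2-SVP in the gas phase, in electronic energy, above the separated molecules. It also carries an 8.1 kcal/mol reaction energy at PBE0-D3(BJ)/def2-TZVP//B3LYP-D3(BJ)/def2-SVP in the gas phase, in electronic energy, between the separate, relaxed molecules of the two sides. And the shift this time? With B3LYP-D3(BJ)/def2-SVP as the reference, PBE0-D3(BJ)/def2-TZVP//B3LYP-D3(BJ)/def2-SVP moves the barrier, counted from the separated molecules, by no more than 0.9 kcal/mol, in electronic energy in the gas phase: the two values count as about the same.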